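`Fc1ccc([N:9]=[N+:7]=[N-:8])cc1.CO[C:4]#[CH:5]`

On the azide, the end nitrogen N9 carries a fluorophenyl ring and N8 at the other end carries no group; on the alkyne, C4 carries a methoxy group and C5 a single hydrogen: `Fc1ccc([N:9]=[N+:7]=[N-:8])cc1.CO[C:4]#[CH:5]>>CO[c:4]1[n:9](-c2ccc(F)cc2)[n:7][n:8][cH:5]1`.

As drawn, from left to right, this step is a 1,3-dipolar cycloaddition of an azide to an alkyne.

The drawn change needs two new bonds, N9-C4 and N8-C5. The product holds a five-membered ring as drawn. Its methoxy carbon C4 stands next to N9, the nitrogen that bears the fluorophenyl ring.

From these structures the forecaster reasoned that the oxygen on C4 would push electron density into the triple bond. It reasoned that C5 would be the nucleophilic end of the alkyne and N8 the electrophilic end of the azide. That pairing should lower the barrier somewhat against an unactivated alkyne. The forecaster expected a cost for bending the linear azide and the linear alkyne into the cyclic geometry. It reasoned that trading two pi bonds for two sigma bonds and gaining an aromatic ring would make the step strongly downhill. The forecaster assumed that the methoxy group would neither add nor remove much stabilization.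

Now the height of the climb. The setting, unless another is named: electronic energy, ωB97M-V/def2-TZVP//B3LYP-D3(BJ)/def2-SVP, the gas phase, with a barrier measured from the separated molecules. The calculation arrives at a barrier of 18.2 kcal/mol at ωB97M-V/def2-TZVP//B3LYP-D3(BJ)/def2-SVP in the gas phase, in electronic energy, above the separated molecules. The blind forecast of 16.0 kcal/mol for the barrier in electronic energy above the separated molecules at ωB97M-V/def2-TZVP//B3LYP-D3(BJ)/def2-SVP in the gas phase lies 2.2 kcal/mol under the calculated value.

That figure is only the first kind of energy for this saddle point. Zero-point energy comes in next, with a barrier of 18.8 kcal/mol at ωB97M-V/def2-TZVP//B3LYP-D3(BJ)/def2-SVP in the gas phase, in electronic energy with zero-point energy, above the separated molecules. Enthalpy brings a barrier of 18.5 kcal/mol at ωB97M-V/def2-TZVP//B3LYP-D3(BJ)/def2-SVP in the gas phase, in enthalpy, above the separated molecules. Free energy then shows a barrier of 30.3 kcal/mol at ωB97M-V/def2-TZVP//B3LYP-D3(BJ)/def2-SVP in the gas phase, in free energy (harmonic, 1 atm), above the separated molecules. Grimme's treatment of the low modes gives a barrier of 31.4 kcal/mol at ωB97M-V/def2-TZVP//B3LYP-D3(BJ)/def2-SVP in the gas phase, in free energy (low modes after Grimme, 1 atm), above the separated molecules.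

The standard state of a free energy for dissolved molecules is the fixed concentration of each species to which that free energy refers. The harmonic treatment on the molar state shows a barrier of 28.4 kcal/mol at ωB97M-V/def2-TZVP//B3LYP-D3(BJ)/def2-SVP in the gas phase, in free energy (harmonic, 1 M), above the separated molecules. Grimme's treatment on the same state shows a barrier of 29.5 kcal/mol at ωB97M-V/def2-TZVP//B3LYP-D3(BJ)/def2-SVP in the gas phase, in free energy (low modes after Grimme, 1 M), above the separated molecules.

So far every count has started from the two molecules apart. A chemist can also start the count from the complex that the two molecules form at the near end of the path. That start brings a barrier of 23.6 kcal/mol at ωB97M-V/def2-TZVP//B3LYP-D3(BJ)/def2-SVP in the gas phase, in electronic energy, above the complex of the two partners. For free energy on the same start, the calculation has a barrier of 24.4 kcal/mol at ωB97M-V/def2-TZVP//B3LYP-D3(BJ)/def2-SVP in the gas phase, in free energy (low modes after Grimme, 1 M), above the complex of the two partners.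

The path ends at the product, `COc1cnnn1-c1ccc(F)cc1`. The calculation reaches a reaction energy of -72.7 kcal/mol at ωB97M-V/def2-TZVP//B3LYP-D3(BJ)/def2-SVP in the gas phase, in electronic energy, between the minima at the two ends of the path. A second figure stands at a reaction energy of -70.5 kcal/mol at B3LYP-D3(BJ)/def2-SVP in the gas phase, in electronic energy, between the minima at the two ends of the path. The separated molecules show a reaction energy of -78.1 kcal/mol at ωB97M-V/def2-TZVP//B3LYP-D3(BJ)/def2-SVP in the gas phase, in electronic energy, between the separate, relaxed molecules of the two sides. The blind forecast of -62.0 kcal/mol for the reaction energy in electronic energy between the separate, relaxed molecules of the two sides at ωB97M-V/def2-TZVP//B3LYP-D3(BJ)/def2-SVP in the gas phase lies 16.1 kcal/mol over the calculated value.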